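Which bonds change, in what sequence, and how high is the barrier when `[NH2+]=[C-:4][NH2:9].[H]/[N:1]=[CH:2]/[CH2:8][CH2:3]C>>[H]/[N:9]=[C:4](\N)[CH2:8][CH:2]([NH2:1])[CH2:3]C` runs from its reactant end to its product end?

Three bonds have to be made, C8-C4, C2-C3 and N1-H9, and two have to be broken, C8-C3 and N9-H9. Beside these, C4-N9 rises to a double bond, and C2-N1 drops to a single bond, as does the double bond drawn from C4 to its other, unlabelled nitrogen. In one reactant, C4 carries two nitrogen atoms, and one of them, N9, holds H9. In the other, N1 is doubly bonded to C2, C2 is joined to C8, C8 to C3, and C3 to a methyl group. In the product, C8 stands between C4 and C2, C3 sits on C2, and the former H9 sits on N1. So C3 moves from C8 to C2, C4 takes its place on C8, and H9 moves from N9 to N1. C8 is thus the atom at which one carbon-carbon bond is lost and another is made, and H9 is the atom that passes between two nitrogen atoms. At the transition state the reacting atoms form a ring of seven atoms: N1, C2, C3, C4, H9, C8 and N9.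

For the numbers, what follows is electronic energy at B3LYP-D3(BJ)/def2-SVP in the gas phase wherever nothing else is named, with each barrier counted from the complex of the two partners. Likewise, by bond order is meant the Wiberg bond order in the IAO basis.

Take C8, which holds C3 and has to take up C4. At 25% of the stretch of the path in which the bonds change the electronic energy at B3LYP-D3(BJ)/def2-SVP in the gas phase is 59.2 kcal/mol above the complex of the two partners, with C8-C4 at 2.22 Å (bond order 0.27), C2-C3 at 2.26 Å (0.17), N1-H9 at 1.82 Å (0.12), C8-C3 at 2.12 Å (0.49), N9-H9 at 1.04 Å (0.78).

Where on the path does the transition state lie? The transition state lies at 35% of the stretch of the path in which the bonds change. How far have the bond changes come there? Judged by how far the bond changes have come, the transition state is early. Which has come further at that point, C8-C3 or C8-C4? At the transition state, C8-C3 is further along than C8-C4. And the two bonds to H9? At the transition state, N9-H9 and N1-H9 are about equally far along.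

How high is the transition state? The calculation gives a 62.5 kcal/mol barrier in electronic energy above the complex of the two partners at B3LYP-D3(BJ)/def2-SVP in the gas phase. Beside it stands a 71.3 kcal/mol barrier in electronic energy above the complex of the two partners at ωB97M-V/def2-TZVP//B3LYP-D3(BJ)/def2-SVP in the gas phase.

Do the bonds change together or one after the other? Along the path N9-H9 lags behind C8-C3. Along the path the bonds change in one stage. At what place on the path does each carbon-carbon bond change? C8-C3 reaches half of its change at 24% of the stretch of the path in which the bonds change, and C8-C4 reaches half of its change at 38% of that stretch. And where do the two bonds to H9 change? Along the path N9-H9 and N1-H9 change together.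

The atom to look at now is H9, which N9 has to give up and N1 has to take. At 75% of the stretch of the path in which the bonds change the electronic energy at B3LYP-D3(BJ)/def2-SVP in the gas phase is 9.1 kcal/mol above the complex of the two partners, with C8-C4 at 1.66 Å (bond order 0.94), C2-C3 at 1.95 Å (0.81), N1-H9 at 1.10 Å (0.71), C8-C3 at 2.56 Å (0.01), N9-H9 at 1.55 Å (0.20).

The point at 75% of that stretch is not the path's end: its energy stands 47.4 kcal/mol above the minimum at the product end of the path. The path as a whole carries a reaction energy in electronic energy between the minima at the two ends of the path at B3LYP-D3(BJ)/def2-SVP in the gas phase that comes to -38.3 kcal/mol.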